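How do the two new bonds in this reaction form, and how high is the barrier?

Let us begin with the drawing: `N#C/[CH:1]=[CH:8]/[CH:7]=[CH2:9].C1CC[C:5](=[S:3])CC1>>N#C[C@H:1]1[CH:8]=[CH:7][CH2:9][S:3][C:5]12CCCCC2`. Partner A is `[CH2:9]=[CH:7]/[CH:8]=[CH:1]/C#N`, which bears C1, C7, C8 and C9, and partner B is `[S:3]=[C:5]1CCCCC1`, which bears S3 and C5. Look at the atoms that will react. C1 carries the cyano group, C9 is a methylene end, and C7 and C8 lie between them and carry only hydrogen. Partner B has a six-membered carbon ring. C5 is a member of that ring and holds S3 by a double bond.

As drawn, from left to right, this step is a hetero-Diels-Alder reaction of a diene with a thiocarbonyl compound.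

Now list what has to change. C1-C5 forms, and C9-S3 forms. C8-C7 rises to a double bond, while C1-C8, C7-C9 and C5-S3 each drop to a single bond. That leaves three questions to work through. Do the two new bonds grow in one sweep, or does one of them run ahead? Where between the reactants and the product does the transition state lie? Which partner gives electrons to the other?

Go to the saddle point, which has a single imaginary frequency of 315i cm-1. The optimised structure there shows C1-C5 at 2.55 Å and C9-S3 at 2.27 Å at the transition state. For comparison, the product end of the path has C1-C5 measuring 1.57 Å at the product end of the path and C9-S3 measuring 1.85 Å.

To say how far each bond has come, we need a scale: charges are IAO charges and bond orders are Wiberg bond orders in the IAO basis, at B3LYP-D3(BJ)/def2-SVP. On that scale, C1-C5 stands at 24% of its change in bond order at the transition state, while C9-S3 stands at 51% of its change in bond order. Along the path C9-S3 changes before C1-C5, and along the path the bonds change in one stage. As for the position on the path, this is an early transition state, and the two forming bonds have made 37% of their change in bond order on average at the transition state.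

Next, the direction of electron flow. In the calculation, partner B has given up 0.06 e of charge at the transition state, and partner A has taken up 0.06 e of charge at the transition state. The frontier orbitals bear on the same question: the gap from the HOMO of partner A to the LUMO of partner B at B3LYP-D3(BJ)/def2-SVP, 5.3 eV, is larger than the gap from the HOMO of partner B to the LUMO of partner A at B3LYP-D3(BJ)/def2-SVP, 3.4 eV.

That leaves the energy. From here on, what follows is free energy (harmonic, 1 atm) at ωB97M-V/def2-TZVP on geometries from B3LYP-D3(BJ)/def2-SVP in the gas phase, with each barrier counted from the separated molecules, wherever nothing else is named. The step has to pass a barrier that comes to 27.2 kcal/mol above the separated molecules, in free energy (harmonic, 1 atm) at ωB97M-V/def2-TZVP//B3LYP-D3(BJ)/def2-SVP in the gas phase. It ends with a -16.3 kcal/mol reaction energy between the separate, relaxed molecules of the two sides, in free energy (harmonic, 1 atm) at ωB97M-V/def2-TZVP//B3LYP-D3(BJ)/def2-SVP in the gas phase.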